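Both rings are built from the same five atoms: `O=[c:4]1[o:6][c:9](-c2ccc(Cl)cc2)[n:5][s:2]1` in the one member, `N#Cc1ccc(-[c:9]2[n:5][s:2][c:4](=O)[o:6]2)cc1` in the other. C9 carries the aryl ring and is bonded to N5 and O6. C4 carries the carbonyl oxygen and is bonded to S2 and O6. S2 is bonded to N5, and neither of those two carries a group. The reaction as drawn for the chlorine case is `O=[c:4]1[o:6][c:9](-c2ccc(Cl)cc2)[n:5][s:2]1>>O=[C:4]=[O:6].Clc1ccc([C:9]#[N+:5][S-:2])cc1`. C9-O6 breaks and S2-C4 breaks. Carbon dioxide leaves with C4 and O6, while C9, N5 and S2 stay on the aryl ring as a chain. On the right of the drawing, C9 and N5 share a triple bond.

The one change lies at the para position of the aryl ring: chlorine in the 4-chlorophenyl member, a cyano group in the 4-cyanophenyl member. That group stands on no reacting atom and next to none; it reaches C9 through the aryl ring.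

From the structures one would expect the group to act on C9 through that ring and in no other way. The forecaster reasoned that C9 would give up electron density as C9-O6 stretched, and that a cyano group would disfavor this. It reasoned that the same group would also stabilize the reactant and the product dipole. It thought chlorine would be close to neutral either way. The forecaster judged that these effects would largely cancel. The forecaster concluded that the two barriers would come out about the same.

The level is ωB97M-V/def2-TZVP//B3LYP-D3(BJ)/def2-SVP in the gas phase and the energies are given in electronic energy, unless something else is named; a barrier is counted from the reactant at its lowest located minimum. The blind forecast that the two barriers would come out about the same does not hold: the barrier in electronic energy above the reactant at its lowest located minimum at ωB97M-V/def2-TZVP//B3LYP-D3(BJ)/def2-SVP in the gas phase for the 4-cyanophenyl member, 43.3 kcal/mol, is higher than that for the 4-chlorophenyl member, 42.0 kcal/mol. On the size of the gap, the blind forecast of 0.5 kcal/mol for the gap between the two barriers in electronic energy above the reactant at its lowest located minimum at ωB97M-V/def2-TZVP//B3LYP-D3(BJ)/def2-SVP in the gas phase came out 0.8 kcal/mol too small. With chlorine swapped for cyano at the para position, the barrier in electronic energy above the reactant at its lowest located minimum at ωB97M-V/def2-TZVP//B3LYP-D3(BJ)/def2-SVP in the gas phase of the 4-cyanophenyl member lies 1.3 kcal/mol above that of the 4-chlorophenyl member.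

Now to the transition states. The bond orders are of Wiberg's kind, in the IAO basis, at B3LYP-D3(BJ)/def2-SVP. The bond to ask about now is C9-O6, the one on the atom that carries the aryl ring, and then S2-C4. At the transition state of the 4-chlorophenyl member, C9-O6 is further along than S2-C4, and at the transition state of the 4-cyanophenyl member, S2-C4 is less advanced than C9-O6. Across the pair, the two members are about the same in the mean share of their change in bond order that the two breaking bonds have made, the share of its change in bond order that C9-O6 has made, the share of its change in bond order that S2-C4 has made and the synchronicity, all at the transition state. On the place of the saddle point along the path, the transition state is late in both members.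

Then the far side of the step, with carbon dioxide gone and the chain left on the aryl ring: the reaction energy in electronic energy between the separate, relaxed molecules of the two sides at ωB97M-V/def2-TZVP//B3LYP-D3(BJ)/def2-SVP in the gas phase for the 4-chlorophenyl member, 22.3 kcal/mol, and that for the 4-cyanophenyl member, 22.7 kcal/mol, are about the same. Finally, for the two barriers once more, the barrier in electronic energy above the reactant at its lowest located minimum at B3LYP-D3(BJ)/def2-SVP in the gas phase for the 4-chlorophenyl member, 34.2 kcal/mol, and that for the 4-cyanophenyl member, 34.9 kcal/mol, are about the same.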